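`O=[N+]([O-])/[CH:9]=[CH:2]/[CH:1]=[CH2:6].CN(C)C(=O)C[CH:3]=[O:4]`

A nitro group sits on C9 of the diene `O=[N+]([O-])/[CH:9]=[CH:2]/[CH:1]=[CH2:6]`, and C6 at the other end of its chain is a methylene end. On the aldehyde side, C3 and O4 make up the carbonyl, and the carbon attached to C3 is a methylene group that bears the one group that differs: a dimethylcarbamoyl group in `CN(C)C(=O)C[CH:3]=[O:4]`, a fluorine atom in `FC[CH:3]=[O:4]`. The varied group therefore sits on no reacting atom; the atom that carries it is bonded to C3. The dimethylcarbamoyl member runs as `O=[N+]([O-])/[CH:9]=[CH:2]/[CH:1]=[CH2:6].CN(C)C(=O)C[CH:3]=[O:4]>>CN(C)C(=O)C[C@@H:3]1[C@@H:9]([N+](=O)[O-])[CH:2]=[CH:1][CH2:6][O:4]1`, and the fluoro member differs from it only in that group. C9-C3 forms and C6-O4 forms. C2-C1 rises to a double bond. C9-C2 drops to a single bond, C1-C6 drops to a single bond and C3-O4 drops to a single bond. The new ring has six atoms: O4, C3, C9, C2, C1 and C6. Each member passes through an exo transition state, where the reacting atoms form a ring of six.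

The forecaster reasoned that the nitro group on C9 would make the diene a strong acceptor. It reasoned that the aldehyde would engage mainly through O4 and that positive charge would develop at C3 and O4. The forecaster judged that the barrier would depend on how well the aldehyde could tolerate that charge. A fluorine on the carbon next to C3 was expected to destabilize the charge and to make O4 a weaker donor toward C6. The dimethylcarbamoyl group was thought to be a much weaker inductive acceptor. Its carbonyl oxygen was thought to be able to stabilize the charge through space. The larger group should also give more attractive contact with the diene. The forecaster expected the dimethylcarbamoyl member to have the lower barrier and guessed the size of the gap.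

Energies are given in electronic energy at ωB97M-V/def2-TZVP//B3LYP-D3(BJ)/def2-SVP in the gas phase and a barrier is counted from the separated molecules, unless something else is named. On the order of the two members, the blind forecast that the dimethylcarbamoyl member would have the lower barrier holds: the barrier in electronic energy above the separated molecules at ωB97M-V/def2-TZVP//B3LYP-D3(BJ)/def2-SVP in the gas phase for the fluoro member, 22.3 kcal/mol, is higher than that for the dimethylcarbamoyl member, 20.5 kcal/mol. The blind forecast of 2.5 kcal/mol for the gap by which the dimethylcarbamoyl member would lie below the other, both barriers taken in electronic energy above the separated molecules at ωB97M-V/def2-TZVP//B3LYP-D3(BJ)/def2-SVP in the gas phase, came out 0.7 kcal/mol too large, which counts as a hit. With fluorine in place of the dimethylcarbamoyl group, the barrier in electronic energy above the separated molecules at ωB97M-V/def2-TZVP//B3LYP-D3(BJ)/def2-SVP in the gas phase of the fluoro member lies 1.8 kcal/mol above that of the dimethylcarbamoyl member.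

Bond orders are Wiberg bond orders in the IAO basis, at B3LYP-D3(BJ)/def2-SVP. The varied group stands beside C3. The bond to ask about next is C9-C3, and then C6-O4. At the transition state of the dimethylcarbamoyl member, C9-C3 and C6-O4 are about equally far along, and C6-O4 and C9-C3 are about equally far along at the transition state of the fluoro member. Across the pair, the two members are about the same in the mean share of their change in bond order that the two forming bonds have made, the share of its change in bond order that C9-C3 has made, the share of its change in bond order that C6-O4 has made and the synchronicity, all at the transition state. At the end of the step, the reaction energy in electronic energy between the separate, relaxed molecules of the two sides at ωB97M-V/def2-TZVP//B3LYP-D3(BJ)/def2-SVP in the gas phase for the fluoro member, -27.4 kcal/mol, is higher than that for the dimethylcarbamoyl member, -28.8 kcal/mol. Finally, the barrier in electronic energy above the separated molecules at B3LYP-D3(BJ)/def2-SVP in the gas phase for the fluoro member, 14.5 kcal/mol, is higher than that for the dimethylcarbamoyl member, 13.1 kcal/mol.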